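A: Two bonds have to break in `C[C@@:8]1(C(F)(F)F)[CH2:7][O:1][C:6]1=O>>C[C:8](C(F)(F)F)=[CH2:7].O=[C:6]=[O:1]`: C8-C6 and C7-O1. None has to form between atoms that were apart.

B: What holds those atoms at the start?

A: One four-membered ring, running C8, C7, O1, C6 and back to C8. C6 carries a carbonyl oxygen outside the ring, so the ring is a cyclic ester with O1 as its ring oxygen. C7 is a methylene. C8 bears a methyl group and a trifluoromethyl group besides its two ring bonds.

B: And the other two ring bonds, the ones that stay?

A: C8-C7 rises to a double bond. O1-C6 rises to a double bond. All four ring bonds therefore change, two by breaking and two by gaining bond order.

B: What comes apart, then?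

A: Two molecules. C8 and C7 stay joined and make the alkene `[CH2:7]=[C:8](C)C(F)(F)F`, with the methyl and trifluoromethyl groups both on C8 and C7 as its methylene end. C6 stays joined to O1 and to its carbonyl oxygen, and these three atoms make `O=C=O`.

B: Does anything else on C8 change?

A: Its methyl and trifluoromethyl groups stay bonded to it. C8 is a stereocentre in the reactant, with four different groups on it. In the alkene it carries three groups, one of them by a double bond to C7, and the stereocentre is gone.

B: How high is the barrier of this step?

A: Each number in a solvent rests on single points at the gas-phase geometries, in electronic energy at B3LYP-D3(BJ)/def2-SVP, and is set against the gas phase; the barrier is counted from the minimum at the reactant end of the path; up to 0.5 kcal/mol counts as about the same. The calculation gives the step a barrier of 40.2 kcal/mol in the gas phase.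

B: The conductor-like model lowers the barrier by 0.8 kcal/mol in acetonitrile and lowers it by 0.4 kcal/mol in toluene: the second counts as about the same as in the gas phase.

A: SMD lowers the barrier by 0.7 kcal/mol in acetonitrile and lowers it by 0.1 kcal/mol in toluene: the second counts as about the same as in the gas phase.

B: The conductor-like model and SMD lie within 0.5 kcal/mol of each other in the barrier, for each solvent.

A: By charge is meant the IAO charge. The labelled atoms are C8, C7, O1 and C6, the ring atoms of the reactant as drawn: C8-C6 and C7-O1 break, and C8-C7 and O1-C6 rise to double bonds.

B: Signs aside, the labelled atoms bear 0.24 e more charge at the transition state than at the reactant end of the path. In every 100 steps computed alike whose labelled atoms bear over 0.10 e more charge, signs aside, at the transition state, acetonitrile in the conductor-like model lowers the barrier in 64, raises it in 15 and leaves it about the same in 21: this step belongs to the 64 with the lower barrier; in SMD acetonitrile lowers this step's barrier.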